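Notes to self, groups at the reacting atoms as drawn in `C[CH3:3].C[C-:6]=[N+:4]=[C:9]=O>>C/[CH:6]=[N:4]/[C:9](=O)[CH2:3]C`: C3 bears a methyl group and three hydrogens, H3 among them; C6 bears a methyl group and no hydrogen; C9 bears a doubly bonded oxygen; N4 is bonded to C6 and C9 and carries nothing else. The class of this step gathers steps that start from two molecules, drawn from a public data set and recomputed alike, in each of which, as here, a carbon-carbon bond forms, a carbon-hydrogen bond forms, a carbon-hydrogen bond breaks and a carbon-nitrogen double bond becomes a single bond. The class takes in which changing bonds share an atom and leaves out all else in a structure; in size the members go up to 9 non-hydrogen atoms. One molecule is ethane, and H3 is one of its six hydrogens. The other is an open chain of five heavy atoms: the methyl carbon, C6, N4, C9 and the oxygen, with double bonds running unbroken from C6 to the oxygen. As drawn, C6 holds a formal negative charge and N4 a formal positive charge. In this one step C3-H3 breaks, C6-H3 forms and C3-C9 forms. C9-N4 drops to a single bond. At the saddle point C3, H3, C6, N4 and C9 form a ring of five atoms. The product, `C/[CH:6]=[N:4]/[C:9](=O)[CH2:3]C`, is neutral as drawn. New in it are an ethyl group on C9, made of C3 and its methyl group, and the former H3 on C6, which now bears that hydrogen and its methyl group. Geometries from B3LYP-D3(BJ)/def2-SVP; on them electronic energies in the gas phase, barriers from the separated molecules. From M06-2X/def2-TZVP to ωB97M-V/def2-TZVP this step's barrier goes from 20.7 kcal/mol to 19.9 kcal/mol: by -0.8 kcal/mol. Of its class 54 steps are computed alike: for them that move has a median of -1.4 kcal/mol, and eight of ten lie between -2.1 kcal/mol and -0.5 kcal/mol: this step lies inside that span. What carries over to a next step computed alike is the barrier at M06-2X/def2-TZVP plus the class's median, with an allowance of 0.9 kcal/mol, as an estimate of the barrier at ωB97M-V/def2-TZVP: of the steps counted, eight of ten or more bear that out. This step's own barriers, 20.7 kcal/mol at M06-2X/def2-TZVP and 19.9 kcal/mol at ωB97M-V/def2-TZVP, differ by 0.8 kcal/mol; once the median is added the distance is 0.6 kcal/mol (the sum: 19.3 kcal/mol): within the allowance. This step belongs to the 54 steps counted.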